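`CC(=O)[N-:8][N+:3](C)=[CH2:4].C/[CH:6]=[CH:7]\[N+](=O)[O-]`

We start from the bonds that have to be made, C4-C6 and N8-C7, in the reaction as drawn: `CC(=O)[N-:8][N+:3](C)=[CH2:4].C/[CH:6]=[CH:7]\[N+](=O)[O-]>>CC(=O)[N:8]1[N:3](C)[CH2:4][C@H:6](C)[C@@H:7]1[N+](=O)[O-]`. Nothing on the board breaks outright. C4-N3 drops to a single bond, and C6-C7 drops to a single bond as well. Let us read the two molecules atom by atom, with their labels on. In `CC(=O)[N-:8][N+:3](C)=[CH2:4]`, N8 carries the acetyl group and the formal negative charge, N3 carries a methyl group and the formal positive charge, and C4 is a methylene end bonded to N3. In `C/[CH:6]=[CH:7]\[N+](=O)[O-]`, C6 carries a methyl group, and C7 carries the nitro group. N8 and C4 both hang on N3, and C6 and C7 are neighbours, so the two new links close a ring. The product `CC(=O)N1[C@@H]([N+](=O)[O-])[C@@H](C)CN1C` has a five-membered ring.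

As drawn, from left to right, this step is a 1,3-dipolar cycloaddition of an azomethine imine to an alkene. The transition state on this path has the endo shape, with the nitro group as the reference.

Now we need numbers on the board. Unless something else is named, an energy here is an electronic energy at B3LYP-D3(BJ)/def2-SVP in the gas phase and a barrier is counted from the complex of the two partners. The bond orders are of Wiberg's kind, in the IAO basis. We look at C4 and C6, and at N8 and C7, on the path: 26% of the way along the stretch of the path in which the bonds change, the electronic energy at B3LYP-D3(BJ)/def2-SVP in the gas phase lies 6.5 kcal/mol above the complex of the two partners; C4-C6 measures 2.25 Å (bond order 0.28), N8-C7 measures 2.44 Å (0.16).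

Where does the transition state lie? The transition state comes at 34% of the stretch of the path in which the bonds change. How high does it stand? The climb comes out as a barrier of 7.1 kcal/mol above the complex of the two partners, in electronic energy at B3LYP-D3(BJ)/def2-SVP in the gas phase. Right beside it stands a barrier of 11.9 kcal/mol above the complex of the two partners, in electronic energy at ωB97M-V/def2-TZVP//B3LYP-D3(BJ)/def2-SVP in the gas phase.

Which of the two new bonds has come further at the transition state? C4-C6 is further along than N8-C7 at the transition state. Is this transition state early or late? Early or late is judged here by the bond orders: on average the two forming bonds have come 32% of their way at the transition state (early under 40%, late over 60%), which makes it early; the place on the way, in per cent of the stretch, is a second measure.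

Do C4-C6 and N8-C7 change together or one after the other? Along the path N8-C7 lags behind C4-C6. Along the path the bonds change in one stage. Where does each of the two new bonds reach the midpoint of its change? C4-C6 reaches half of its change at 37% of the stretch of the path in which the bonds change, and N8-C7 reaches half of its change at 68% of that stretch.

We go on along the path and look again at C4 and C6, and at N8 and C7: 75% of the way along the stretch of the path in which the bonds change, the electronic energy at B3LYP-D3(BJ)/def2-SVP in the gas phase lies 7.2 kcal/mol below the complex of the two partners; C4-C6 measures 1.60 Å (bond order 0.90), N8-C7 measures 1.94 Å (0.62). The point at 75% of that stretch is not the path's end: its energy stands 31.9 kcal/mol above the minimum at the product end of the path. For the whole step the calculation finds a reaction energy of -39.1 kcal/mol between the minima at the two ends of the path, in electronic energy at B3LYP-D3(BJ)/def2-SVP in the gas phase.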